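In the reaction as drawn, `c1ccc(C[N+:3]([CH-:9][CH:5]=[CH2:2])=[CH2:8])cc1>>c1ccc(C[N:3]2[CH:9]=[CH:5][CH2:2][CH2:8]2)cc1`, a benzyl group sits on N3, which is also bonded to the reacting carbon C8 and to C9, and C9 carries the vinyl group made up of C5 and C2. The step drawn here, read from left to right, is a 1,5-electrocyclisation of a C-vinyl azomethine ylide. The reactant is an open-chain ylide whose only ring is the phenyl ring of the benzyl group. N3 carries a formal positive charge and is double-bonded to C8, a methylene end with two hydrogens. C9 carries the formal negative charge and one hydrogen. C5 bears one hydrogen and is double-bonded to C2, another methylene end. The reacting atoms C8 and C2 are the two termini of the chain C8, N3, C9, C5, C2. The product is a neutral molecule built on a five-membered ring that holds one nitrogen. The new bond is C8-C2, which closes this ring. No bond breaks as drawn. N3-C8 drops to a single bond, and C5-C2 drops to a single bond. C9-C5 rises to a double bond, which stands in the ring with C9 attached to N3. A reaction energy is the difference between the reactant and the product, each at its lowest located minimum; electronic energies in the gas phase are used throughout; the two levels differ in how the energy is computed, not in the structures: the geometries are those of B3LYP-D3(BJ)/def2-SVP. This step's reaction energy is -41.0 kcal/mol at M06-2X/def2-TZVP and -44.5 kcal/mol at ωB97M-V/def2-TZVP: a shift of -3.5 kcal/mol. For this class (124 counted steps), the median shift is -3.5 kcal/mol and eight of ten fall between -4.4 kcal/mol and -2.1 kcal/mol; among those counted, this step lies inside that span. As to a further step of the class, the estimate of the reaction energy at ωB97M-V/def2-TZVP is the value at M06-2X/def2-TZVP less 3.5 kcal/mol, with a margin of 1.4 kcal/mol (how far that span reaches from its median); what the margin covers is the shift's spread among the counted steps, not the error of either level. On this step -41.0 kcal/mol less 3.5 kcal/mol gives -44.5 kcal/mol, which is the value computed at ωB97M-V/def2-TZVP to the tenth.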